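`c1coc(/[CH:9]=[CH:7]/[CH2:8][B:5]2OCCO2)c1>>c1coc([C@H:9]([CH:7]=[CH2:8])[B:5]2OCCO2)c1`

`Brc1ccc(/[CH:9]=[CH:7]/[CH2:8][B:5]2OCCO2)cc1>>Brc1ccc([C@H:9]([CH:7]=[CH2:8])[B:5]2OCCO2)cc1`

Each of the two reactions drawn here, read from left to right, is a 1,3-borotropic shift of an allylboron compound.

The single change is the group on C9: a furan ring bonded through its carbon next to the ring oxygen in the 2-furyl member, and a benzene ring in the 4-bromophenyl member, with bromine on the ring carbon opposite the one bonded to C9. Everything else in the two drawings is identical. Each reactant is one neutral molecule with a three-carbon chain, C9, C7, C8: C9 and C7 share the double bond, and C8 is a methylene carbon bonded to the boron atom B5. Note for later: each molecule also holds a five-membered ring of one boron, two oxygens and two carbons, and that ring stays intact from left to right. There is no partner and no reagent; the whole change happens inside one molecule. Both reactions change the same bonds: B5-C9 forms and B5-C8 breaks. C7-C9 drops to a single bond and C8-C7 rises to a double bond. The varied group sits directly on a reacting atom: C9 gains the bond to B5 and keeps the varied group. C8, the carbon that loses B5, stands two bonds from C9 along the chain, with C7 between them. Each product is an isomer of its reactant: C9 carries a hydrogen, the varied group, B5 and C7 and is drawn as a stereocentre, and C7 and C8 form a vinyl end.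

Both kinds of energy are computed on one set of geometries, optimised at B3LYP-D3(BJ)/def2-SVP, with the harmonic frequencies from there; for either member a barrier is the height above the reactant at its lowest located minimum; the level and the medium stay the same throughout: B3LYP-D3(BJ)/def2-SVP, in the gas phase; two barriers that lie 1.0 kcal/mol or less apart count as too close to call; a free energy here means 298.15 K and an ideal gas at 1 atm for every molecule.

In electronic energy the calculation gives 43.6 kcal/mol for the 2-furyl member and 42.0 kcal/mol for the 4-bromophenyl member: the two lie 1.6 kcal/mol apart, and the 4-bromophenyl member has the lower barrier.

The 2-furyl member comes to a barrier of 45.3 kcal/mol in free energy, the 4-bromophenyl member to one of 44.1 kcal/mol: the 4-bromophenyl member has the lower barrier, by 1.2 kcal/mol.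

Between electronic energy and free energy the two barriers move by +1.7 kcal/mol (the 2-furyl member) and +2.1 kcal/mol (the 4-bromophenyl member); the gap between the two, counted as the 4-bromophenyl member's barrier less the 2-furyl member's, changes from -1.6 kcal/mol to -1.2 kcal/mol, by 0.4 kcal/mol.

With 90 pairs of 91 reactions of this class counted, a gap moves by 0.6 kcal/mol in the median where a barrier moves by 2.5 kcal/mol (sizes alone), and by 1.0 kcal/mol or less in eight pairs of ten; where the gap is called in electronic energy, in 56 pairs, the order holds in free energy in 52, turns in none and is too close to call in 4; this pair is among those counted.

If a further pair of this class is in question, take the gap in electronic energy as the estimate of the gap in free energy, usually to within 1.0 kcal/mol; the barriers themselves move at least twice as far: 2.5 kcal/mol in the median against 0.6 kcal/mol; these numbers are on the change of the kind of energy alone, not on how true the harmonic treatment is.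

With 0.4 kcal/mol, the move of this pair's gap lies within the allowance of 1.0 kcal/mol; the pair's order holds: the 4-bromophenyl member has the lower barrier in electronic energy and in free energy.

How often such an estimate holds was counted on some computed cases of the class; for further cases it may hold less often.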